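In the alcohol `COC[CH2:8][OH:3]`, C8 bears the hydroxyl group with O3 and H3, the hydrogen H8 and a methoxymethyl group. In the imine `C[C:7](C)=[N:1]CC#N`, C7 carries two methyl groups and N1 carries a cyanomethyl group. The step as drawn is `COC[CH2:8][OH:3].C[C:7](C)=[N:1]CC#N>>COC[CH:8]=[O:3].C[CH:7](C)[NH:1]CC#N`. The step drawn here, read from left to right, is an uncatalysed transfer of two hydrogens from an alcohol to an imine. H8 moves from C8 to C7, and H3 moves from O3 to N1. H8-C8 and O3-H3 break, while H8-C7 and H3-N1 form. C8-O3 rises to a double bond and C7-N1 drops to a single bond.

The forecaster reasoned that H3 on O3 would be acidic and N1 basic, and that this proton transfer would be easy. It expected the O3-H3 bond to lengthen first, with H8-C8 breaking later in the main event of the barrier. Loss of H3 should give O3 alkoxide character and make H8 a better hydride donor, while protonation of N1 should make C7 a stronger acceptor. The path should therefore run in two recognizable stages, proton motion and then hydride motion. The forecaster judged that the groups next to the reacting atoms would help only modestly. The forecaster argued that the lack of any metal or acid to polarize the partners would make the barrier high. The forecaster expected a central transition state.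

For the path that follows, here the level is B3LYP-D3(BJ)/def2-SVP in the gas phase, energies are told in electronic energy and a barrier is measured from the complex of the two partners, save where something else is named. The bond orders are of Wiberg's kind, in the IAO basis and the charges are IAO charges. The atoms to watch are H3, between O3 and N1, and H8, between C8 and C7. In the calculation, the point at 6% of the stretch of the path in which the bonds change has an electronic energy at B3LYP-D3(BJ)/def2-SVP in the gas phase of 9.7 kcal/mol above the complex of the two partners, with 1.95 Å for H8-C7 (bond order 0.04), 1.63 Å for H3-N1 (0.16), 1.11 Å for H8-C8 (0.90), 0.99 Å for O3-H3 (0.72).

Where does the transition state lie? The transition state comes at 44% of the stretch of the path in which the bonds change. The climb to this point comes out as a barrier of 35.1 kcal/mol above the complex of the two partners, in electronic energy at ωB97M-V/def2-TZVP//B3LYP-D3(BJ)/def2-SVP in the gas phase. The energies of the path itself give a barrier of 28.1 kcal/mol above the complex of the two partners, in electronic energy at B3LYP-D3(BJ)/def2-SVP in the gas phase. The blind forecast of 38.0 kcal/mol for the barrier in electronic energy above the complex of the two partners at B3LYP-D3(BJ)/def2-SVP in the gas phase turned out 9.9 kcal/mol too high.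

On the place of the saddle point: the blind forecast that the transition state would be central holds: early or late is judged here by the bond orders: on average the four forming and breaking bonds have come 50% of their way at the transition state (early under 40%, late over 60%), which makes it central; the place on the way, in per cent of the stretch, is a second measure. Around H3, O3-H3 and H3-N1 are about equally far along at the transition state. Around H8, at the transition state, H8-C8 and H8-C7 are about equally far along.

Do O3-H3 and H8-C8 change together or one after the other? The blind forecast that O3-H3 would change before H8-C8 along the path stays open: the calculation does not settle it. The forecast that the path would run in two stages does not hold: the path has a single stage.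

The bonds to look at next are H8-C7 and H3-N1, the two that form. Further along, the point at 94% of the stretch of the path in which the bonds change has an electronic energy at B3LYP-D3(BJ)/def2-SVP in the gas phase of 7.9 kcal/mol above the complex of the two partners, with 1.12 Å for H8-C7 (bond order 0.84), 1.02 Å for H3-N1 (0.86), 1.79 Å for H8-C8 (0.08), 1.89 Å for O3-H3 (0.04). From the point at 94% of that stretch the energy has 10.9 kcal/mol yet to fall to the minimum at the product end of the path. The step as a whole has a -3.0 kcal/mol reaction energy between the minima at the two ends of the path, in electronic energy at B3LYP-D3(BJ)/def2-SVP in the gas phase.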